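`C[CH2:7][S:8][S@:6](C1CC1)=[O:9]`

One group is exchanged and nothing else: the cyclopropyl group on S6 of `CCS[S@@](=O)C1CC1` is replaced by the trifluoromethyl group in `CCS[S@@](=O)C(F)(F)F`. What has to be known at the start is what these molecules do, and the drawn reaction of the cyclopropyl member says it: `C[CH2:7][S:8][S@:6](C1CC1)=[O:9]>>C[CH:7]=[S:8].C1CC1[S:6][OH:9]`. The trifluoromethyl member is drawn the same way, with its own group on S6. As drawn, H7-O9 forms, H7-C7 breaks and S8-S6 breaks, all in one step. In the same drawing, C7-S8 rises to a double bond and S6-O9 drops to a single bond. The reacting atoms form a ring of five atoms at the transition state. The exchanged group stands directly on S6, an atom that loses a bond, and O9 is bonded to that same atom.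

Three questions are open. Does the exchange touch the barrier at all? Does it reach only the bond at S6, or the transfer of H7 as well? And where does each member end?

To compare barriers, a convention has to be fixed: here the level is ωB97M-V/def2-TZVP//B3LYP-D3(BJ)/def2-SVP in the gas phase, energies are told in electronic energy and a barrier is measured from the reactant at its lowest located minimum, save where something else is named. In the calculation, from the cyclopropyl member to the trifluoromethyl member the barrier in electronic energy above the reactant at its lowest located minimum at ωB97M-V/def2-TZVP//B3LYP-D3(BJ)/def2-SVP in the gas phase goes down by 3.1 kcal/mol, from 31.4 kcal/mol to 28.3 kcal/mol.

A pair of barriers says nothing yet about the structures at the top, and the measures for those need fixing too: bond orders are Wiberg bond orders in the IAO basis and charges are IAO charges, at B3LYP-D3(BJ)/def2-SVP. Where does each transition state lie on its path? The transition state is central in both members.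

The bond at the exchanged position is S8-S6. How does it stand against H7-C7? At the transition state of the trifluoromethyl member, H7-C7 and S8-S6 are about equally far along. What sits on the sulfur that carries the group? The charge on S6 at the transition state of the cyclopropyl member, 0.67 e, is more positive than that at the transition state of the trifluoromethyl member, 0.64 e. The other end of S8-S6 is S8, and the charge on S8 at the transition state of the cyclopropyl member, -0.04 e, is more negative than that at the transition state of the trifluoromethyl member, -0.01 e.

Then the hydrogen, on its way from C7 to O9. Which of its two bonds has come further in each member? At the transition state of the cyclopropyl member, H7-C7 and H7-O9 are about equally far along, and H7-O9 and H7-C7 are about equally far along at the transition state of the trifluoromethyl member. Do the averages over the bonds and the charges along the transfer set the members apart? The two members are about the same in the mean share of their change in bond order that the three forming and breaking bonds have made, the charge on H7, the charge on C7, the charge on O9 and the synchronicity, all at the transition state.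

Now the far end of the path. The fragment `CC=S` forms in both members, beside `OSC1CC1` in one and `OSC(F)(F)F` in the other. Once these have separated, the reaction energy in electronic energy between the separate, relaxed molecules of the two sides at ωB97M-V/def2-TZVP//B3LYP-D3(BJ)/def2-SVP in the gas phase for the trifluoromethyl member, 14.8 kcal/mol, is lower than that for the cyclopropyl member, 21.8 kcal/mol.

One check remains: what do the barriers come to with the method used for the geometries? In the calculation, the barrier in electronic energy above the reactant at its lowest located minimum at B3LYP-D3(BJ)/def2-SVP in the gas phase for the cyclopropyl member, 18.7 kcal/mol, is higher than that for the trifluoromethyl member, 16.6 kcal/mol.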